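The bonds to make and break come straight from the drawing: `CN1[CH2:5][C:2](c2cccc(Cl)c2)=[C:4](C)[CH2:7]1>>Cn1[cH:5][c:2](-c2cccc(Cl)c2)[c:4](C)[cH:7]1.[H][H]`. As drawn, from left to right, this step is a loss of dihydrogen from a five-membered ring (a 1,4-elimination across the ring). H5-H7 is the new bond, joining two hydrogens that start on separate carbons; H5-C5 and C7-H7 are lost. The left side is one molecule, `C[C:4]1=[C:2](c2cccc(Cl)c2)[CH2:5]N(C)[CH2:7]1`, a dihydropyrrole: a five-membered ring of one nitrogen and four carbons with one double bond in the ring, between C2 and C4. The right side is two molecules, the pyrrole `C[c:4]1[cH:7]n(C)[cH:5][c:2]1-c1cccc(Cl)c1` and dihydrogen `[H][H]`. C5 and C7 are both methylene carbons bonded to the ring nitrogen, each with two hydrogens on the left side and one on the right. C5 has C2 as its other ring neighbour, and C2 bears the meta-chlorophenyl group; C7 has C4, and C4 bears a methyl group. The ring nitrogen carries a methyl group of its own. In the drawn pyrrole, C5-C2 rises to a double bond and C4-C7 rises to a double bond. C2-C4 drops to a single bond. All energies are electronic energies in the gas phase; the two levels differ in how the energy is computed, not in the structures: the geometries are those of B3LYP-D3(BJ)/def2-SVP; reaction energies are differences between the separate, relaxed molecules of the two sides. At B3LYP/def2-SVP this step's reaction energy is 3.8 kcal/mol; at B3LYP-D3(BJ)/def2-SVP it is 5.9 kcal/mol; the shift is +2.1 kcal/mol. Among the 210 steps counted for this class, the median shift is +1.7 kcal/mol and eight of ten fall between +1.4 kcal/mol and +2.1 kcal/mol; this step is among those counted and lies at the upper end of that span. For a further step in this class, add 1.7 kcal/mol to the value at B3LYP/def2-SVP, and the result estimates that step's reaction energy at B3LYP-D3(BJ)/def2-SVP; 0.4 kcal/mol is the margin, as far as that span reaches from the median; it is the shift's spread that the margin measures: how near either level comes to the true value is another matter. Applied to this step, the rule turns 3.8 kcal/mol into 5.5 kcal/mol (plus 1.7 kcal/mol); at B3LYP-D3(BJ)/def2-SVP the calculation gives 5.9 kcal/mol; the difference, 0.4 kcal/mol, is inside the margin.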